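I start with what is drawn. The reactant is `C[C@@H]1C[CH2:2][C@@H:6]1[O:1][CH3:9]`. It is a four-membered carbon ring. C6 is a ring carbon and carries the methoxy group through O1. C9 is the methyl carbon on O1, and H9 is one of its hydrogens. C2 is the ring methylene next to C6. The other ring neighbour of C6 carries a methyl group.

Now the product, `C[C@H](C[CH3:2])[CH:6]=[O+:1][CH2-:9]`. The ring is gone. C6-C2 breaks. C9-H9 breaks. C2-H9 forms, so C2 ends as the terminal carbon of an ethyl chain. O1-C6 rises to a double bond. O1 is drawn with a positive charge and C9 with a negative one. The reacting atoms C9, O1, C6, C2 and H9 make a ring of five atoms at the transition state.

What would one guess from that alone? The forecaster reasoned that a product with separated charges should lie high above the reactant. It reasoned that the transition state should therefore look like the product. The forecaster expected the ring bond to loosen at the start and the hydrogen to be handed over only afterwards, so that the path would run in two stages through one transition state. Within the hydrogen transfer, the forecaster expected the donor bond to stretch ahead of the new bond, since the acceptor carbon should still be distant at that moment. The forecaster thought the barrier would be set mainly by the cost of making the charged product.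

Now I walk the path. I need conventions for that. For the energies, barriers are counted from the minimum at the reactant end of the path; unless something else is named they are given in electronic energy, in the gas phase, at B3LYP-D3(BJ)/def2-SVP. For the bonds, the bond orders are of Wiberg's kind, in the IAO basis.

I look at a point on the way up and ask where H9 stands between its two carbons and how long the ring bond is. 25% into the stretch of the path in which the bonds change, the electronic energy at B3LYP-D3(BJ)/def2-SVP in the gas phase stands at 49.6 kcal/mol above the minimum at the reactant end of the path; C2-H9 is 1.98 Å long (bond order 0.05), C9-H9 is 1.10 Å long (0.90), C6-C2 is 2.12 Å long (0.77).

Next question: where is the top? The calculation puts it so: the transition state lies at 60% of the stretch of the path in which the bonds change. On the character of that saddle point, the blind forecast that the transition state would be late holds: judged by how far the bond changes have come, the transition state is late.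

How high is it? The calculation gives a barrier of 79.9 kcal/mol in electronic energy above the minimum at the reactant end of the path at B3LYP-D3(BJ)/def2-SVP in the gas phase. A second level on the same geometry gives a barrier of 86.5 kcal/mol in electronic energy above the minimum at the reactant end of the path at ωB97M-V/def2-TZVP//B3LYP-D3(BJ)/def2-SVP in the gas phase. On the height, the blind forecast of 60.0 kcal/mol for the barrier in electronic energy above the minimum at the reactant end of the path at B3LYP-D3(BJ)/def2-SVP in the gas phase came out 19.9 kcal/mol too low.

Now the hydrogen at the top. Between its two carbons, C9-H9 and C2-H9 are about equally far along at the transition state. On the sequence of these two, the blind forecast that C9-H9 would change before C2-H9 along the path stays open: the calculation does not settle it.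

Then the ring bond. I ask where along the stretch it is midway in its change. According to the calculation, C6-C2 reaches half of its change at 51% of the stretch of the path in which the bonds change. On the shape of the whole path, the blind forecast that the path would run in two stages does not hold: along the path the bonds change in one stage.

I finish at the product end. There I look again at the same three distances and at the energy that remains. 99% into the stretch of the path in which the bonds change, the electronic energy at B3LYP-D3(BJ)/def2-SVP in the gas phase stands at 63.3 kcal/mol above the minimum at the reactant end of the path; C2-H9 is 1.11 Å long (bond order 0.91), C9-H9 is 1.98 Å long (0.06), C6-C2 is 2.52 Å long (0.04).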